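Take the bonds that have to be made and broken in `O=[C:9]1[CH2:6]/[C:4](=C\Cc2ccccc2)[O:3]1>>O=[C:9]=[CH2:6].C(Cc1ccccc1)=[C:4]=[O:3]`: C6-C4 breaks, C9-O3 breaks, and no new bond forms between atoms that were apart. The step drawn here, read from left to right, is a [2+2] cycloreversion of a 4-alkylidene beta-lactone to two ketenes. What are you looking at on the left? You have a four-membered ring of C9, C6, C4 and O3. C9 carries the carbonyl oxygen and is joined to O3, and that ester link inside the ring is what you call a lactone. C6 is a methylene carbon with two hydrogens. C4 bears no hydrogen: it carries an exocyclic double bond to a carbon with one hydrogen, and that carbon bears a benzyl group. And what do you find on the right? You find two ketenes. C6-C9 rises to a double bond, and C9 now stands between the methylene carbon and the carbonyl oxygen in the unsubstituted ketene. O3-C4 rises to a double bond, and C4 now stands between O3 and the carbon with the benzyl group in the substituted ketene. As its zero a barrier has the reactant at its lowest located minimum; all barriers rest on electronic energies from B3LYP-D3(BJ)/def2-SVP; every structure stays as optimised in the gas phase; a solvent model changes the energy alone. For this step the calculation gives a barrier of 48.9 kcal/mol in the gas phase and of 45.2 kcal/mol in a conductor-like polarizable continuum model of acetonitrile, a shift of -3.7 kcal/mol with the change of medium. Looking at all 55 counted steps of this class, the shift of the barrier has -4.7 kcal/mol as its median and -7.1 kcal/mol to -2.9 kcal/mol as the span of eight in ten; this step, itself counted, lies within that span. Should a further step of the class come up, take 4.7 kcal/mol off the value in the gas phase, and the result estimates that step's barrier in the conductor-like model of acetonitrile, the margin being 2.4 kcal/mol (so far does the span reach from its median); the margin tells how well the one medium's barrier can stand in for the other's, nothing on the continuum model's accuracy; more than half of the median shift is margin here (2.4 kcal/mol of 4.7 kcal/mol): the direction carries to a further step, the size much less so. On the present step 48.9 kcal/mol less 4.7 kcal/mol comes out at 44.2 kcal/mol; computed in the conductor-like model of acetonitrile, the barrier is 45.2 kcal/mol; the gap, 1.0 kcal/mol, lies inside the margin; had nothing been taken off, 3.7 kcal/mol would lie between the two.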